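A: Here is the step as drawn: `N1C([C@@H]([C@@H]([OH:8])CC1)O)=O.c1c(N2CCCC2)cc[n+:6]([C:7](=O)C(C)C)c1.CC(C)C([O-:5])=O>>[O:8]([C@@H]1[C@@H](O)C(NCC1)=O)[C:7](C(C)C)=O.C(C)(C(=O)[OH:5])C.c1c[n:6]ccc1N1CCCC1`.

B: What do you call it?

A: The change drawn is an acyl transfer from an acyl pyridinium ion to an alcohol, with a carboxylate taking the proton.

B: Walk me through the atoms.

A: The substrate is a six-membered lactam ring with hydroxyl groups on two neighbouring carbons. O8 and H8 form the hydroxyl group whose carbon is one removed from the ring carbonyl. In the isobutyryl pyrrolidinopyridinium, the acyl carbon C7 is bonded to N6, which bears the positive charge. The isobutyrate bears the negative charge, and O5 is its reacting oxygen. O8-C7 forms, H8-O5 forms, C7-N6 breaks and O8-H8 breaks.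

B: What could be said from that alone?

A: The forecaster was shown the drawings, the changing bonds, the method and the questions, and no number. The forecaster expected the slow event to be attack of O8 on C7, coupled to transfer of H8 to O5. It reasoned that in the gas phase an alkoxide beside a carboxylate would be viable only when bonded to the acyl carbon, so the proton should move in step with carbon-oxygen bond formation.

B: And the shape of the transition state?

A: The forecaster reasoned that the alcohol was much less acidic than the acid formed, and that H8 should move toward O5 only once O8 had gained substantial bonding to the cation. It pictured H8 slightly closer to O5 than to O8. It also pictured a carbon-oxygen bond that would be long but clearly developed.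

B: And the height?

A: The forecaster reasoned that charge annihilation would help. It thought that the loss of ion-pair attraction and the organised arrangement would cost energy. It judged that electrostatic pairing would be retained at the transition state, and that this would keep the barrier in check.

B: Now the calculation. How high is it?

A: Energies and coordinates rest on OrbMol v2, a neural network potential. The potential was fitted to ωB97M-V/def2-TZVPD. A small network taught on like steps at the potential's target DFT level adjusted the electronic energies and left the geometries unchanged. Gas-phase electronic energy is meant, counted from the minimum on the reactant side; at the reactant end the molecules form a single complex. This step has an activation barrier of 13.7 kcal/mol. The blind forecast of 10.0 kcal/mol for the barrier proved 3.7 kcal/mol too low. Just one starting arrangement and conformer of the partners was followed.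

B: And the overall energy change?

A: The step comes with a reaction energy of -9.7 kcal/mol from one end of the path to the other, the products lying together as one complex.

B: What does the transition state look like, bond by bond?

A: The Wiberg bond orders were computed with GFN2-xTB. For the bonds that break, the saddle point shows a bond order of 0.80 for C7-N6 in the transition structure and a bond order of 0.28 for O8-H8. For the bonds that form, it shows a bond order of 0.37 for O8-C7 and a bond order of 0.54 for H8-O5.

B: Give me the distances of the bonds that break.

A: The calculation returns C7-N6 at 1.47 Å at the reactant end and a C7-N6 distance of 1.54 Å at the saddle. The hydroxyl group shows O8-H8 of length 0.99 Å at the path's start and an O8-H8 distance of 1.32 Å in the transition state.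

B: And the bonds that form?

A: The optimised structure shows an O8-C7 length of 1.37 Å at the path's product end and an O8-C7 distance of 1.90 Å at the transition state. The guess of 1.75 Å for O8-C7 came out 0.15 Å too short. On the proton's new partner, the computed values are an H8-O5 distance of 0.98 Å at the product end of the path and an H8-O5 distance of 1.13 Å at the transition state. The forecast of 1.15 Å for H8-O5 turned out 0.02 Å too long. Zero-point energy is missing from the electronic energies, and a hydrogen moves in this step. The drawing leaves out a hydrogen bond from a hydroxyl hydrogen that stays on its atom to O5, present at all three points. At the end of this path the pyridine has left the carbon; a shallow tetrahedral adduct on the way is not ruled out at the reference level.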